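The forecaster had before it the two drawn molecules, the list of bonds that change, the shape asked for at the saddle point and the level at which the answer would be judged; it had no geometry, no energy and no bond order. In the naming used throughout, partner A is `Cl[C:6]1=[CH:5]CC[CH:7]=[CH:1]1`, which bears C1, C5, C6 and C7, and partner B is `[CH2:4]=[CH:3]C=O`, which bears C3 and C4. As drawn, partner A is a six-membered ring with two conjugated double bonds and a chlorine atom on C6, and partner B is an alkene with an aldehyde group on C3. The whole step is `Cl[C:6]1=[CH:5]CC[CH:7]=[CH:1]1.O=C[CH:3]=[CH2:4]>>O=C[C@@H:3]1[C@@H:7]2CC[C@@H:5]([C:6](Cl)=[CH:1]2)[CH2:4]1`. C5-C4 forms and C7-C3 forms. C6-C1 rises to a double bond, while C5-C6, C7-C1 and C3-C4 drop to single bonds. The reacting atoms make a ring of six at the transition state, in the exo arrangement, with the aldehyde carbonyl group s-cis to the reacting C3-C4 double bond.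

From these structures the forecaster reasoned that the aldehyde group should pull electrons out of the alkene. It thought that this pull would be felt most strongly at the terminal carbon C4. The chlorine on C6 was thought to lend C5 some extra nucleophilic character, and its net effect on the barrier was expected to be small. The forecaster concluded that the pairing of C5 with C4 should give the tighter of the two contacts at the saddle point. The contact between C7 and C3 was expected to stay distinctly longer. For the energy, the forecaster assumed the range that an uncatalysed addition of a cyclic diene to an enal should have. It reasoned that the exo and s-cis arrangement should lie a little above the most favourable approach. As to position, the forecaster judged that long forming bonds and a partly distorted diene should mean a central transition state.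

The optimised saddle point is characterised by a single imaginary frequency of 433i cm-1. On the side next to the chlorine-bearing carbon it has a C5-C4 distance of 2.06 Å at the transition state. For this contact, the forecast of 2.10 Å for C5-C4 came out 0.04 Å too long, which counts as a hit. The bond to the carbon that bears the aldehyde group comes next, and here the geometry shows a C7-C3 distance of 2.64 Å. The forecast of 2.52 Å for C7-C3 came out 0.12 Å too short, which counts as a hit. Followed to its product end, the path arrives at a C5-C4 distance of 1.55 Å at the product end of the path and a C7-C3 distance of 1.57 Å.

The height of the saddle point needs a convention: barriers are counted from the separated molecules; unless something else is named they are given in electronic energy, in the gas phase, at ωB97M-V/def2-TZVP//B3LYP-D3(BJ)/def2-SVP. How much the answer depends on the functional can be read from a set of single points on one geometry: the barrier in electronic energy above the separated molecules in the gas phase, always with the saddle point and the minima on both sides as optimised at B3LYP-D3(BJ)/def2-SVP, comes to 8.6 kcal/mol at B3LYP-D3(BJ)/def2-SVP, 18.9 kcal/mol at B3LYP/6-31G(d), 16.0 kcal/mol at M06-2X/def2-TZVP, 13.6 kcal/mol at ωB97X-D/def2-SVP and 17.2 kcal/mol at ωB97M-V/def2-TZVP. The value against which the estimate is to be set is a 17.2 kcal/mol barrier in electronic energy above the separated molecules at ωB97M-V/def2-TZVP//B3LYP-D3(BJ)/def2-SVP in the gas phase. On the energy, then, the blind forecast of 21.0 kcal/mol for the barrier in electronic energy above the separated molecules at ωB97M-V/def2-TZVP//B3LYP-D3(BJ)/def2-SVP in the gas phase came out 3.8 kcal/mol too high. The same calculation yields a -38.2 kcal/mol reaction energy in electronic energy between the separate, relaxed molecules of the two sides at ωB97M-V/def2-TZVP//B3LYP-D3(BJ)/def2-SVP in the gas phase.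

A decomposition at the level of the geometry is also available, in which the 18.4 kcal/mol of electronic energy to distort partner A, the 10.6 kcal/mol of electronic energy to distort partner B and the electronic interaction energy of -20.4 kcal/mol between them add up to the barrier of 8.6 kcal/mol in electronic energy above the separated molecules at B3LYP-D3(BJ)/def2-SVP in the gas phase.

What remains is the place of the saddle point along the path, which is a matter of bond orders; bond orders are Wiberg bond orders in the IAO basis and charges are IAO charges, at B3LYP-D3(BJ)/def2-SVP. The computed structure has C5-C4 with a bond order of 0.45 at the transition state and C7-C3 with a bond order of 0.20. Expressed as progress, C5-C4 stands at 46% of its change in bond order, and C7-C3 stands at 21% of its change in bond order. Over both contacts, the two forming bonds have made 33% of their change in bond order on average. Regarding position, the blind forecast that the transition state would be central does not hold: this is an early transition state.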